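Bonds to make and break in `C/[N:8]=[C:4](c1ccoc1)/[CH:7]=[C:5](/C)[O:3][C:1](C)=O>>C[N:8](/[C:4](c1ccoc1)=[CH:7]\[C:5](C)=[O:3])[C:1](C)=O`: N8-C1 forms, O3-C1 breaks. As drawn, from left to right, this step is a 1,5-shift of an acyl group from oxygen to nitrogen.

Reading the reactant along its chain, for my own later use. C1 is the carbonyl carbon of an acetyl group: it carries a methyl group and a carbonyl oxygen with no label, and its third bond goes to O3. O3 is the ester oxygen, and its other bond goes to C5. C5 carries a methyl group and a double bond to C7, so this end of the molecule is an enol acetate. C7 carries one hydrogen and a single bond to C4. C4 is the imine carbon, with a double bond to N8 and a furan ring attached. That ring is five-membered and is joined through a ring carbon with no bond to the ring oxygen. N8 carries a methyl group. Both structures are neutral, with no formal charges.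

So the acetyl group changes partner, from O3 to N8, and takes its methyl group and carbonyl oxygen along. Three atoms lie between O3 and N8: C5, C7 and C4. Along that chain the double bonds trade places. C5-O3 rises to a double bond, C7-C5 drops to a single bond, C4-C7 rises to a double bond, and N8-C4 drops to a single bond.

New in the product: N8 is an amide nitrogen bearing methyl, acetyl and C4, and C5 is a ketone carbon with O3 as its carbonyl oxygen. C4 still bears the furan ring.

Geometries from B3LYP-D3(BJ)/def2-SVP; on them electronic energies in the gas phase, barriers from the reactant at its lowest located minimum. +2.3 kcal/mol: by so much this step's barrier moves from B3LYP-D3(BJ)/def2-SVP, 7.4 kcal/mol, to ωB97M-V/def2-TZVP, 9.7 kcal/mol. For that change the class's median is +2.3 kcal/mol over 64 steps computed alike; eight of ten lie between +1.1 kcal/mol and +3.1 kcal/mol; this step lies inside that span. The barrier at B3LYP-D3(BJ)/def2-SVP with the class's median added came within 1.2 kcal/mol of the barrier at ωB97M-V/def2-TZVP in eight of ten or more of these steps: allow for as much on a next step of the class. Tried on this step: 9.7 kcal/mol expected, 9.7 kcal/mol found at ωB97M-V/def2-TZVP: off by 0.0 kcal/mol, inside the allowance.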